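`C/[CH:4]=[CH:7]/[CH2:6][B:1]1OCCO1`

B1 sits in a five-membered ring with two oxygens and two carbons, and it is bonded to the methylene carbon C6. C6 is joined to C7, and C7 is double-bonded to C4. C4 carries one hydrogen and the group that varies.

What happens in all twelve members? B1 travels along the three-carbon chain: the new bond B1-C4 forms, B1-C6 breaks, C6-C7 rises to a double bond and C7-C4 drops to a single bond. The methyl member shows the event: `C/[CH:4]=[CH:7]/[CH2:6][B:1]1OCCO1>>C[C@@H:4]([CH:7]=[CH2:6])[B:1]1OCCO1`.

What differs from member to member? Only the group on C4, directly on an atom that takes up boron. Nine members have a substituted phenyl ring there, as in `Clc1ccccc1/[CH:4]=[CH:7]/[CH2:6][B:1]1OCCO1`. The 2-chlorophenyl and 2-fluorophenyl members hold the halogen beside the ring carbon bound to C4. The 3-fluorophenyl and 3-cyanophenyl members carry their group at the next ring position. The 4-chlorophenyl, 4-bromophenyl, 4-fluorophenyl, 4-(trifluoromethyl)phenyl and 4-nitrophenyl members carry theirs opposite that ring carbon. In the methyl and benzyl members a saturated carbon is bound to C4, as in `[CH:7](=[CH:4]\Cc1ccccc1)/[CH2:6][B:1]1OCCO1`. The trimethylsiloxy member alone binds an oxygen to C4: `C[Si](C)(C)O/C=C/CB1OCCO1`.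

What would one expect from these structures? The forecaster pictured an allyl fragment that would carry partial negative charge at C4 and C6. The forecaster reasoned that the group on C4 would decide the barrier through its effect on that charge. The 4-nitrophenyl member should have the lowest barrier, because its nitro group should spread the charge through the ring. The 3-cyanophenyl and 4-(trifluoromethyl)phenyl members should come next. The forecaster expected that the halogen-bearing rings would then stand in the order 2-chlorophenyl, 3-fluorophenyl, 2-fluorophenyl, 4-bromophenyl, 4-chlorophenyl, 4-fluorophenyl. The benzyl and then the methyl member should come after all the aryl members, because these groups would give the charge no outlet. The trimethylsiloxy member should have the highest barrier of all, because its oxygen would push electron density onto C4.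

How high are the barriers? Energies are given in electronic energy at ωB97M-V/def2-TZVP//B3LYP-D3(BJ)/def2-SVP in the gas phase, unless something else is named, and a barrier is counted from the reactant at its lowest located minimum. On the sequence of the twelve, the blind forecast that the barriers would rise in the order the 4-nitrophenyl member, the 3-cyanophenyl member, the 4-(trifluoromethyl)phenyl member, the 2-chlorophenyl member, the 3-fluorophenyl member, the 2-fluorophenyl member, the 4-bromophenyl member, the 4-chlorophenyl member, the 4-fluorophenyl member, the benzyl member, the methyl member and the trimethylsiloxy member does not hold: in rising order of the barrier in electronic energy above the reactant at its lowest located minimum at ωB97M-V/def2-TZVP//B3LYP-D3(BJ)/def2-SVP in the gas phase: the benzyl member, 38.9 kcal/mol; the 2-chlorophenyl member, 40.3 kcal/mol, and the 2-fluorophenyl member, 40.4 kcal/mol, and the 3-cyanophenyl member, 40.4 kcal/mol, and the 3-fluorophenyl member, 40.4 kcal/mol, and the 4-(trifluoromethyl)phenyl member, 40.4 kcal/mol, and the 4-nitrophenyl member, 40.4 kcal/mol, and the 4-bromophenyl member, 40.5 kcal/mol, and the 4-chlorophenyl member, 40.5 kcal/mol, and the 4-fluorophenyl member, 40.5 kcal/mol, and the methyl member, 41.3 kcal/mol, about the same; the trimethylsiloxy member, 44.4 kcal/mol. The series spans a range of 5.5 kcal/mol between the lowest and the highest value of the barrier in electronic energy above the reactant at its lowest located minimum at ωB97M-V/def2-TZVP//B3LYP-D3(BJ)/def2-SVP in the gas phase in the series.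

The next question concerns the transition state itself. The charges are IAO charges and the bond orders are of Wiberg's kind, in the IAO basis, at B3LYP-D3(BJ)/def2-SVP. The transition state is central in all twelve members.

How far have B1-C4 and B1-C6 come? In the methyl member, B1-C4 has covered 55% of the way to its product bond order at the transition state of the methyl member, and B1-C6 has covered 51% of the way to its product bond order. At the transition state of the methyl member, B1-C4 and B1-C6 are about equally far along. In the 4-nitrophenyl member, B1-C4 has covered 50% of the way to its product bond order at the transition state of the 4-nitrophenyl member, and B1-C6 has covered 57% of the way to its product bond order. In the trimethylsiloxy member, B1-C4 has covered 57% of the way to its product bond order at the transition state of the trimethylsiloxy member, and B1-C6 has covered 51% of the way to its product bond order.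

Where does the charge sit? In rising order of the charge on B1 at the transition state: the trimethylsiloxy member, 0.46 e; the benzyl member, 0.49 e, and the methyl member, 0.49 e, and the 2-chlorophenyl member, 0.50 e, and the 2-fluorophenyl member, 0.50 e, and the 3-cyanophenyl member, 0.50 e, and the 3-fluorophenyl member, 0.50 e, and the 4-(trifluoromethyl)phenyl member, 0.50 e, and the 4-bromophenyl member, 0.50 e, and the 4-chlorophenyl member, 0.50 e, and the 4-fluorophenyl member, 0.50 e, and the 4-nitrophenyl member, 0.50 e, about the same. The two ends of the carbon chain come next. The trimethylsiloxy member shows C4 with a charge of 0.00 e at the transition state of the trimethylsiloxy member and C6 with a charge of -0.37 e. The methyl member shows C4 with a charge of -0.20 e at the transition state of the methyl member and C6 with a charge of -0.36 e. The 4-nitrophenyl member shows C4 with a charge of -0.22 e at the transition state of the 4-nitrophenyl member and C6 with a charge of -0.33 e.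

What remains is the energy of the product against the reactant. The calculation gives a reaction energy of 0.8 kcal/mol in electronic energy between the separate, relaxed molecules of the two sides at ωB97M-V/def2-TZVP//B3LYP-D3(BJ)/def2-SVP in the gas phase for the benzyl member. Beside it stands a reaction energy of 2.2 kcal/mol in electronic energy between the separate, relaxed molecules of the two sides at ωB97M-V/def2-TZVP//B3LYP-D3(BJ)/def2-SVP in the gas phase for the 2-chlorophenyl member. Then comes a reaction energy of 3.1 kcal/mol in electronic energy between the separate, relaxed molecules of the two sides at ωB97M-V/def2-TZVP//B3LYP-D3(BJ)/def2-SVP in the gas phase for the methyl member. The next stop is a reaction energy of 4.5 kcal/mol in electronic energy between the separate, relaxed molecules of the two sides at ωB97M-V/def2-TZVP//B3LYP-D3(BJ)/def2-SVP in the gas phase for the 4-nitrophenyl member. The oxygen-bound group reaches a reaction energy of 7.6 kcal/mol in electronic energy between the separate, relaxed molecules of the two sides at ωB97M-V/def2-TZVP//B3LYP-D3(BJ)/def2-SVP in the gas phase for the trimethylsiloxy member.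

Does the reaction energy go along with the barrier here?

Among the twelve members, in every pair that differs in both, the lower barrier in electronic energy above the reactant at its lowest located minimum at ωB97M-V/def2-TZVP//B3LYP-D3(BJ)/def2-SVP in the gas phase goes with the lower reaction energy between the separate, relaxed molecules of the two sides.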